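Let us put the step on the board: `COC(=O)[C@H](CO)[N:1](CCC[CH2:3][Br:9])Cc1ccc2onc(Nc3cccc(-c4ccccc4)c3Cl)c2c1>>COC(=O)[C@H](CO)[N+:1]1(Cc2ccc3onc(Nc4cccc(-c5ccccc5)c4Cl)c3c2)CCC[CH2:3]1.[Br-:9]`.

We begin with what sits around the reacting atoms. N1 carries three groups: a four-carbon chain, a methylene group that links it to the fused ring system, and a methine carbon bearing the ester group and a hydroxymethyl group. N1 bears no hydrogen. C3 is the methylene end of the chain and bears Br9, and three more methylene groups lie between C3 and N1.

As drawn, the step is a ring closure in which an amine displaces bromide from its own chain.

N1-C3 forms and C3-Br9 breaks, and these are the only two bonds that change. In the product, N1 has four carbon neighbours and a formal positive charge, and Br9 is a bromide ion. The new ring counts five atoms, four of them carbon.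

What do we want to know? How long are these two bonds at the transition state, and what bond orders do they carry there? How high is the barrier, and what is the energy of the products against the reactant?

Take the two outer pictures: the calculation has a C3-Br9 distance of 1.95 Å at the reactant end of the path, alongside an N1-C3 distance of 1.54 Å at the product end of the path. Between those pictures stands the optimised structure with 1.98 Å for N1-C3 and 2.58 Å for C3-Br9 at the transition state.

How much bonding do those two distances carry? GFN2-xTB supplied the Wiberg bond orders. We find N1-C3 with a bond order of 0.37 at the transition state and C3-Br9 with a bond order of 0.50.

Now, how high is the climb to this structure? All is gas phase and electronic energy, with the minimum at the reactant end of the path as the zero, where nothing else is named. The source of geometries and energies is the neural network potential OrbMol v2. The step faces a 31.8 kcal/mol barrier. Only one starting conformer was followed.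

And the product side? Here the calculation finds a 9.2 kcal/mol reaction energy between the minima at the two ends of the path, where the products lie together as an ion pair. The potential was fitted to reproduce ωB97M-V/def2-TZVPD. The reaction energy is uphill only because nothing solvates the ions in the gas phase: in a polar solvent such a ring closure runs downhill, to the ammonium salt.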